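Two bonds concern us in `CC(C)[S@:8]([CH2:4][CH:9]=[CH2:6])=[N:1]C(=O)C(F)(F)F>>CC(C)[S:8][N:1](C(=O)C(F)(F)F)[CH2:6][CH:9]=[CH2:4]`: C6-N1 has to form and C4-S8 has to break. Let us read the drawing slowly, one side at a time. On the left, S8 carries the isopropyl group, the allyl chain through C4, and N1, which bears the trifluoroacetyl group. On the right, S8 keeps the isopropyl group and N1, and the allyl chain now hangs from N1 through C6, the carbon that began as the terminal one of the chain. The isopropyl group and the trifluoroacetyl group stay on the atoms where they started. Within the chain, C9-C4 rises to a double bond and C6-C9 drops to a single bond, so the double bond has moved along the three carbons; outside the chain, N1-S8 drops to a single bond. The step drawn here, read from left to right, is a [2,3] rearrangement of an allyl sulfilimine to an N-allyl sulfenamide.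

Now the questions for the board. How high is the saddle point that connects these two structures? When we say the barrier of this step, which number do we actually mean? How far does that number move when we keep the structures and change the method? And where does the path end?

We need a convention before we write anything down: the level is ωB97M-V/def2-TZVP//B3LYP-D3(BJ)/def2-SVP in the gas phase, the energies are given in electronic energy and a barrier is counted from the reactant at its lowest located minimum, unless something else is named. On that footing, the calculation gives the step a 26.0 kcal/mol barrier above the reactant at its lowest located minimum, in electronic energy at ωB97M-V/def2-TZVP//B3LYP-D3(BJ)/def2-SVP in the gas phase.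

Next we leave every structure where it is and change only the method that assigns the energies. Let us line the methods up side by side. With the saddle point and the minima on both sides kept as optimised at B3LYP-D3(BJ)/def2-SVP, the barrier in electronic energy above the reactant at its lowest located minimum in the gas phase comes to 15.4 kcal/mol at B3LYP-D3(BJ)/def2-SVP, 17.9 kcal/mol at B3LYP/6-31G(d), 16.5 kcal/mol at B3LYP-D3(BJ)/6-31G(d), 21.0 kcal/mol at ωB97X-D/def2-SVP and 26.0 kcal/mol at ωB97M-V/def2-TZVP. Each of these can also be set against the level that produced the geometries, and we take three of them in turn. With B3LYP-D3(BJ)/def2-SVP as the reference, B3LYP/6-31G(d)//B3LYP-D3(BJ)/def2-SVP gives a barrier, counted from the reactant at its lowest located minimum, that is 2.5 kcal/mol higher, in electronic energy in the gas phase. Next on the board, with B3LYP-D3(BJ)/def2-SVP as the reference, B3LYP-D3(BJ)/6-31G(d)//B3LYP-D3(BJ)/def2-SVP gives a barrier, counted from the reactant at its lowest located minimum, that is 1.1 kcal/mol higher, in electronic energy in the gas phase. And to close the row, with B3LYP-D3(BJ)/def2-SVP as the reference, ωB97X-D/def2-SVP//B3LYP-D3(BJ)/def2-SVP gives a barrier, counted from the reactant at its lowest located minimum, that is 5.6 kcal/mol higher, in electronic energy in the gas phase.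

That leaves the final question on the board, the end of the path. The step has a -22.5 kcal/mol reaction energy between the minima at the two ends of the path, in electronic energy at B3LYP-D3(BJ)/def2-SVP in the gas phase. The same step has a -15.1 kcal/mol reaction energy between the minima at the two ends of the path, in electronic energy at ωB97M-V/def2-TZVP//B3LYP-D3(BJ)/def2-SVP in the gas phase.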